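The groups next to the metal come first, and they are read from the step itself: `[Pd:1]([Cl:6])([CH2:4][CH2:3]c1c(cccc1)O[C@@H](c1ccccc1)[C@H]1OCCNC1)<-[P:5](c1ccccc1)(c1ccccc1)c1ccccc1>>[PdH:1]<-1([Cl:6])(<-[CH2:4]=[CH:3]1c1ccccc1O[C@H]([C@@H]1CNCCO1)c1ccccc1)<-[P:5](c1ccccc1)(c1ccccc1)c1ccccc1`. In the starting complex Pd1 carries triphenylphosphine and chloride. OrbMol v2 (a neural network potential) provided the energies and structures. The third group on Pd1 is a two-carbon chain, attached through C4, and C3 carries a benzene ring. The ortho position of that ring holds an ether oxygen, which leads to a carbon bearing a phenyl ring and a morpholine ring, a six-membered ring with one oxygen and one nitrogen. The morpholine joins that carbon through the ring carbon beside its oxygen, and both of these carbons are stereocentres.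

As drawn, the step is a beta-hydride elimination at palladium. In the drawing Pd1-H3 forms while C3-H3 breaks; C3 joins Pd1 as part of the bound alkene. C4 ends as the terminal carbon of that alkene, with the aryl ring on C3. The ether arm and the morpholine ring keep all their bonds, and the atoms to watch are Pd1, C4, C3 and H3, which make a four-membered arrangement.

Does the hydrogen touch the metal before the step begins? The drawing omits it, but at the start H3 and C3 are already held by Pd1, an agostic contact. Which sites on the metal do the chain and the hydrogen occupy? On Pd1, C4 lies opposite P5 at the start and the former H3 opposite Cl6 at the end, and no rearranged form was examined.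

How far has the hydrogen travelled at the saddle point? C3-H3 is 1.19 Å in the first minimum and 1.66 Å at the saddle. Pd1-H3 goes from 1.56 Å at the transition state to 1.53 Å in the second minimum. The angle C3-H3-Pd1 is 90° in the transition structure and 67° in the second minimum. How does the chain turn into an alkene on the metal? C4-C3 runs from 1.49 Å through 1.40 Å at the saddle point to 1.36 Å. Pd1-C4 goes from 2.00 Å in the first minimum to 2.12 Å at the saddle point and to 2.29 Å in the second minimum. Pd1-C3 goes from 2.32 Å in the first minimum to 2.27 Å at the saddle. What do the phosphine and the chloride do meanwhile? At the saddle point Pd1-P5 comes to 2.30 Å; it is 2.37 Å in the first minimum and 2.25 Å in the second minimum. Pd1-Cl6 passes from 2.34 Å through 2.39 Å in the transition state to 2.42 Å.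

What does the energy profile look like? OrbMol v2 was fitted to ωB97M-V/def2-TZVPD; a small network trained at this level on like steps corrected its electronic energies. The energies below rest on that correction. Gas-phase electronic energy is meant, counted from the starting minimum. The path from the first minimum crosses a saddle point 3.4 kcal/mol above the start. One initial conformer stands behind the barrier. End minus start comes to -0.7 kcal/mol, and the two count as level. The electronic energies include no zero-point energy, and a hydrogen moves in this step. This is a single step of the cycle, from a complex taken as formed.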